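The case pairs a vinyl azide, `C=C[N:5]=[N+:3]=[N-:7]`, with an enamine, `CN(C)[CH:9]=[CH2:6]`. Read as drawn, the azide is a chain of three nitrogen atoms: N5 carries the vinyl group, N3 stands in the middle with the formal positive charge, and N7 is the terminal atom with the formal negative charge. In the enamine, the double bond C6-C9 joins an unsubstituted methylene end, C6, to a carbon, C9, that bears the dimethylamino group. The vinyl group on N5 has a double bond of its own, which is drawn unchanged on both sides of the reaction.

The product, `C=C[N:5]1[N:3]=[N:7][C@H:9](N(C)C)[CH2:6]1`, is a ring of five atoms. In it the substituted nitrogen is joined to the methylene carbon, and the terminal nitrogen to the carbon that carries the amine. Two bonds form: N5-C6 forms and N7-C9 forms. C6-C9 drops to a single bond, as does N5-N3. The formal charges of the azide are gone in the product, and C9 has become a stereocentre. At the transition state the reacting atoms form a ring of five atoms.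

The drawings leave several things open. How long are the two new bonds at the points of interest along the path? Where on that path does the transition state lie? Is there any intermediate between the partners and the ring? How high is the barrier?

Two conventions are needed to follow the path. The first concerns energies: unless something else is named, an energy here is an electronic energy at B3LYP-D3(BJ)/def2-SVP in the gas phase, and a barrier is counted from the complex of the two partners. The second concerns bonding: by bond order is meant the Wiberg bond order in the IAO basis.

The place to begin is the reactant end, where the quantities to look at are the two separations between the azide termini and the enamine carbons. In the calculation, 3% into the stretch of the path in which the bonds change, the electronic energy at B3LYP-D3(BJ)/def2-SVP in the gas phase stands at 12.2 kcal/mol above the complex of the two partners; N5-C6 is 2.49 Å long (bond order 0.07), N7-C9 is 2.66 Å long (0.05).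

The next thing to look at is the top of the profile, with the same two contacts in view. There, 43% into that stretch the energy stands at 21.3 kcal/mol; N5-C6 is 2.07 Å long (bond order 0.38), N7-C9 is 2.23 Å long (0.31). On the location of this point, the transition state lies at 43% of the stretch of the path in which the bonds change, and judged by how far the bond changes have come, the transition state is early.

How do the two new bonds proceed beyond the top? The computed path shows that N5-C6 is half changed at 51% of the stretch of the path in which the bonds change, and that N7-C9 is half changed at 57% of that stretch. As for an intermediate, the path runs in one stage.

There remains the height of the barrier. The geometry's own level yields a barrier of 21.3 kcal/mol in electronic energy above the complex of the two partners at B3LYP-D3(BJ)/def2-SVP in the gas phase. A single-point evaluation on the same geometries returns a barrier of 27.0 kcal/mol in electronic energy above the complex of the two partners at ωB97M-V/def2-TZVP//B3LYP-D3(BJ)/def2-SVP in the gas phase.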